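Notes to self on the acyl shift in `C=C(OC(=O)O)C(N)=O`. What the forecaster could see: the two drawn structures, the list of bonds that change, and the method it was asked about. What it could not see: any geometry, any energy, any bond order from the calculation.

The labelled reaction is `NC(=O)[C:5]([O:9][C:1](=O)O)=[CH2:8]>>NC(=O)[C:5](=[O:9])[CH2:8][C:1](=O)O`. Reading it off the drawing: C1 is the carbon of the carbonic acid group and hangs on O9, which sits on C5. C5 also carries the amide group and is doubly bonded to the methylene end C8. In the product `NC(=O)[C:5](=[O:9])[CH2:8][C:1](=O)O`, C1 is attached to C8. C8-C1 forms and C1-O9 breaks. C5-O9 rises to a double bond, and C8-C5 drops to a single bond. The reacting atoms C5, O9, C1 and C8 form a ring of four atoms at the transition state.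

Now the forecast, condensed. The forecaster reasoned that a thermal shift through so small a ring would be intrinsically costly, with poor orbital alignment for the migrating carbon. It thought that the oxygen substituents on C1 could stabilise positive character there as the bond to O9 stretches. The forecaster mistakenly argued that the amide group would spread out the charge on the rest of the molecule; in fact the amide sits on C5, the middle carbon of the enolate-like unit, and cannot take up that charge by resonance. The forecaster expected that this supposed relief would be only partly rewarded without a solvent, and that expectation shaped the barrier guess. On geometry, the forecaster pictured C1 bridging O9 and C8 at roughly equal distances, and it expected C1 to stay somewhat closer to the departing oxygen. The forecaster assumed that making and breaking would be similarly advanced, and it guessed a central transition state.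

Then the calculation, geometry to start with. The stationary point has a single imaginary frequency of 843i cm-1, and the path runs in one stage. For the new carbon-carbon contact the optimised saddle point shows C8-C1 at 2.05 Å at the transition state, to be set beside C8-C1 at 1.51 Å at the product end of the path. The blind forecast of 2.05 Å for C8-C1 at the transition state came out exactly right, which counts as a hit. The departing oxygen is the other distance to check: the bond starts as C1-O9 at 1.35 Å at the reactant end of the path and the saddle point has C1-O9 at 1.73 Å at the transition state. For this bond, the forecast of 1.95 Å for C1-O9 came out 0.22 Å too long.

How far along are the bonds? A convention is needed here: the bond orders are of Wiberg's kind, in the IAO basis and the charges are IAO charges, at B3LYP-D3(BJ)/def2-SVP. In these terms C8-C1 has covered 41% of the way to its product bond order at the transition state, and C1-O9 has covered 51% of the way to its product bond order. As an overall figure, the two forming and breaking bonds have made 46% of their change in bond order on average, with a synchronicity of 0.89 at the transition state. On where the saddle point lies: the blind forecast that the transition state would be central holds: this is a central transition state.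

Energies come at the end of these notes. Convention: the level is ωB97M-V/def2-TZVP//B3LYP-D3(BJ)/def2-SVP in the gas phase and the energies are given in electronic energy, unless something else is named; a barrier is counted from the minimum at the reactant end of the path. Between the end points the computed path has a reaction energy of -12.9 kcal/mol in electronic energy between the minima at the two ends of the path at ωB97M-V/def2-TZVP//B3LYP-D3(BJ)/def2-SVP in the gas phase. The climb to the four-atom ring comes out as a 56.1 kcal/mol barrier in electronic energy above the minimum at the reactant end of the path at ωB97M-V/def2-TZVP//B3LYP-D3(BJ)/def2-SVP in the gas phase. As to its height, the blind forecast of 45.0 kcal/mol for the barrier in electronic energy above the minimum at the reactant end of the path at ωB97M-V/def2-TZVP//B3LYP-D3(BJ)/def2-SVP in the gas phase came out 11.1 kcal/mol too low.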